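Take the step as you see it drawn, and look at which groups sit on the reacting atoms: `c1ccc([C:9]([CH:7]=[C:10]=[O:8])=[O:1])cc1.C1CC1[CH:2]=[O:4]>>c1ccc([C:9]2=[CH:7][C:10](=[O:8])[O:4][C@H:2](C3CC3)[O:1]2)cc1`. As drawn, from left to right, this step is a [4+2] cycloaddition of an alpha-oxoketene with a carbonyl compound to a 1,3-dioxin-4-one.

What do you have on the left? There are two molecules. The first, `[O:8]=[C:10]=[CH:7][C:9](=[O:1])c1ccccc1`, is the alpha-oxoketene: a phenyl group sits on the carbonyl carbon C9, whose oxygen is O1, and C7 joins C9 to the ketene carbon C10, which carries O8. The second, `[O:4]=[CH:2]C1CC1`, is an aldehyde: a cyclopropyl group sits on its carbonyl carbon C2, whose oxygen is O4.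

And on the right? You find one molecule, `[O:8]=[C:10]1[CH:7]=[C:9](c2ccccc2)[O:1][C@@H:2](C2CC2)[O:4]1`. What is new in it? Two bonds form: O1-C2 joins the ketone oxygen of the first molecule to the aldehyde carbon of the second, and C10-O4 joins the ketene carbon to the aldehyde oxygen. Which bonds are gone? No pair of atoms comes apart as drawn; what you see are double bonds in new places. C9-C7 rises to a double bond. O1-C9 drops to a single bond, C7-C10 drops to a single bond, and C2-O4 drops to a single bond.

The new bonds close a six-membered ring of C9, C7, C10, O4, C2 and O1. Look at C2 in that ring: it now bears both O1 and O4, and the drawing gives this stereocentre one configuration.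

Geometries, harmonic frequencies and energies are all computed at B3LYP-D3(BJ)/def2-SVP in the gas phase; the class is one in which two molecules become one; both reaction energies are differences between the separate, relaxed molecules of the two sides, product side less reactant side. In electronic energy the reaction energy is -30.6 kcal/mol, with zero-point energy -25.6 kcal/mol: this step's correction comes to +5.0 kcal/mol. Zero-point energy is what vibrations hold even at absolute zero; one molecule made from two has more vibrations than the two had together. Whatever the class, over 22,029 computed steps in which two molecules become one, the largest with 28 non-hydrogen atoms, the correction has a median of +4.5 kcal/mol, and four in five lie between +3.4 kcal/mol and +5.6 kcal/mol; without a class to go by, the estimate is the electronic reaction energy plus 4.5 kcal/mol, give or take 1.1 kcal/mol. That margin comes from the classes counted, most of them cycloadditions, and holds less often outside them. Narrowed to this class (473 counted steps) the median correction is +5.1 kcal/mol and four in five fall between +4.4 kcal/mol and +6.4 kcal/mol; this step lies inside that range. The class's rule gives a further step's reaction energy with zero-point energy as its electronic reaction energy plus 5.1 kcal/mol, give or take 1.3 kcal/mol, as far as that range reaches from the median; what the margin covers is the correction's spread, not the error of a reaction energy. Here the rule by the count of molecules yields -26.1 kcal/mol and the calculation -25.6 kcal/mol: a gap of 0.5 kcal/mol, inside that rule's margin of 1.1 kcal/mol. With the class known, -30.6 kcal/mol plus 5.1 kcal/mol comes to -25.5 kcal/mol, which leaves 0.1 kcal/mol to the computed -25.6 kcal/mol, inside the class's margin of 1.3 kcal/mol; of the two the class's rule lands nearer.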